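In the reaction `CC1=[C:6]([CH:7]=[C:5]=O)[C:2](=O)C1>>CC1=[C:6]=[CH:7][C:5](=O)[C:2](=O)C1`, the bond C2-C5 has to form and the bond C2-C6 has to break. What changes in this step is this: a carbon-carbon bond forms, a carbon-carbon bond breaks, a carbon-carbon single bond becomes a double bond and a carbon-carbon double bond becomes a single bond; the class of this step holds steps that start from one molecule, taken from two public data sets and computed anew, that share one pattern of such changes with it. In the steps of one class the same bonds change and the same ones share an atom; the members have at most 10 non-hydrogen atoms.

The reactant `CC1=[C:6]([CH:7]=[C:5]=O)[C:2](=O)C1` is a cyclobutenone with a ketene side chain. Its four-membered ring consists of C2, C6, a carbon bearing a methyl group and a methylene carbon. C2 is the ring ketone carbon: it bears a carbonyl oxygen and is bonded to C6 and to the methylene carbon. C6 is double-bonded to the methyl-bearing ring carbon and carries the side chain. In that chain, C7 bears one hydrogen and has a single bond to C6 and a double bond to C5. C5, the central carbon of the ketene, is double-bonded to its oxygen and bears no hydrogen. In the step, C7-C6 rises to a double bond and C5-C7 drops to a single bond. The reacting atoms C2, C5, C7 and C6 form a ring of four atoms at the saddle point. The product `CC1=[C:6]=[CH:7][C:5](=O)[C:2](=O)C1` is a six-membered carbocycle with two adjacent ketone carbons, C2 and C5. C6 bears no substituent and is the central carbon of a cyclic allene, with double bonds to C7 and to the methyl-bearing carbon.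

In this class one molecule passes through the saddle point; its barriers here are measured from the minimum at the reactant end of the path, at B3LYP-D3(BJ)/def2-SVP, on that level's own geometries and harmonic frequencies, the gas ideal at 1 atm, 298.15 K. A Gibbs free energy of activation adds to the electronic barrier the changes in zero-point energy, thermal enthalpy and, times minus the temperature, entropy. This step's barrier is 74.4 kcal/mol in electronic energy and 72.7 kcal/mol in free energy: a correction of -1.7 kcal/mol. 812 steps counted for the class: a median correction of -2.1 kcal/mol, four in five between -3.8 kcal/mol and -0.1 kcal/mol; this step's correction lies inside that range. An estimate for a further step of the class: its electronic barrier with 2.1 kcal/mol taken off, give or take 2.0 kcal/mol; at least four counted steps in five bear that out. The rule's answer for this step is 72.3 kcal/mol, the calculated barrier 72.7 kcal/mol; they part by 0.4 kcal/mol: inside the margin.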